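In `C[C:9](=[O:10])[C:4](C(F)(F)F)=[C:1]=[O:6].[CH:8]#[CH:2]>>C[c:9]1[o:10][cH:8][cH:2][c:1](=[O:6])[c:4]1C(F)(F)F`, the reacting atoms of the alpha-oxoketene `C[C:9](=[O:10])[C:4](=[C:1]=[O:6])C(F)(F)F` lie on a chain from O10 through C9 and C4 to C1: O10 is the carbonyl oxygen of an acetyl group, whose carbon C9 bears a methyl group; C4 carries the trifluoromethyl group and stands between C9 and C1; C1 is the ketene carbon, doubly bonded to both C4 and O6. The alkyne `[CH:8]#[CH:2]` has a hydrogen on each of C2 and C8. As drawn, from left to right, this step is a [4+2] cycloaddition of an alpha-oxoketene with an alkyne to a 4H-pyran-4-one. The alkyne supplies C8 and C2 as a two-atom unit, and the alpha-oxoketene supplies the four atoms O10, C9, C4 and C1. Two bonds form: O10-C8 joins the acetyl oxygen to one alkyne carbon, and C1-C2 joins the ketene carbon to the other. C8-C2 drops from a triple to a double bond. O10-C9 drops to a single bond, C4-C1 drops to a single bond, and C9-C4 rises to a double bond. The product `C[c:9]1[o:10][cH:8][cH:2][c:1](=[O:6])[c:4]1C(F)(F)F` is a six-membered ring in which O10 lies between C9 and C8, and C1 bears O6 as a ring carbonyl group. The structures are the gas-phase ones throughout, and a solvent model is laid on them in single-point calculations; all barriers rest on electronic energies from B3LYP-D3(BJ)/def2-SVP; the zero of every barrier is the separated molecules. In the gas phase this step's barrier is 15.1 kcal/mol; in a conductor-like polarizable continuum model of acetonitrile it is 17.3 kcal/mol; that makes a shift of +2.2 kcal/mol. With 277 steps of this class counted, the shift of the barrier has +2.6 kcal/mol as its median and +1.4 kcal/mol to +3.3 kcal/mol as the span of eight in ten; this step is one of the counted; it lies within that span. Turning to a further step of this class, the estimate of the barrier in the conductor-like model of acetonitrile is the value in the gas phase plus 2.6 kcal/mol; that estimate has a margin of 1.2 kcal/mol, the span's greatest distance from the median; the margin tells how well the one medium's barrier can stand in for the other's, nothing on the continuum model's accuracy. With this step's own numbers the rule reads 15.1 kcal/mol plus 2.6 kcal/mol, or 17.7 kcal/mol; the barrier computed in the conductor-like model of acetonitrile is 17.3 kcal/mol; the two lie 0.4 kcal/mol apart, inside the margin; the barrier in the gas phase, left as it is, lies 2.2 kcal/mol from the value computed in the conductor-like model of acetonitrile. With the geometries unchanged, a better level, ωB97M-V/def2-TZVP, gives this step a gas-phase barrier of 22.4 kcal/mol.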